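Four bonds to track in `O=C(C(F)(F)F)[C:4]1=[CH:9][CH2:8][CH2:11][CH:7]=[CH:1]1.N#C/[CH:10]=[CH:3]\C#N>>O=C(C(F)(F)F)[c:4]1[cH:9][cH:8][cH:11][cH:7][cH:1]1.N#C[CH2:10][CH2:3]C#N`: H8-C10 and H11-C3 form, H8-C8 and C11-H11 break. I read the ring next. It has six atoms as drawn. C8 and C11 are its two neighbouring saturated carbons, and each gives up one hydrogen. C8-C11 gains double-bond character. C4 carries the carbonyl group with its trifluoromethyl end. On the other molecule, C10 and C3 are the two alkene carbons, each with a cyano group. H8 goes to C10, and H11 goes to C3. C10-C3 drops to a single bond.

As drawn, from left to right, this step is a transfer of two hydrogens from a dihydroarene to an alkene, drawn as one step.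

That settles what has to happen. Two questions stay open. How high is the saddle point of this step? And how far does that number differ from level to level? I start with the geometry. The saddle point and the minima on both sides were optimised at B3LYP-D3(BJ)/def2-SVP, and every other level is a single point on those geometries. Unless something else is named, an energy here is an electronic energy at B3LYP-D3(BJ)/def2-SVP in the gas phase, and a barrier is counted from the separated molecules. On those structures the calculation gives a 20.4 kcal/mol barrier in electronic energy above the separated molecules at B3LYP-D3(BJ)/def2-SVP in the gas phase.

Now I keep the basis set and take away the dispersion term. That single point comes to a 30.2 kcal/mol barrier in electronic energy above the separated molecules at B3LYP/def2-SVP//B3LYP-D3(BJ)/def2-SVP in the gas phase. I stay on the same basis set and change to another functional. Here I get a 25.3 kcal/mol barrier in electronic energy above the separated molecules at ωB97X-D/def2-SVP//B3LYP-D3(BJ)/def2-SVP in the gas phase. Now a level that differs in functional and basis set both. It brings a 28.1 kcal/mol barrier in electronic energy above the separated molecules at M06-2X/6-31G(d)//B3LYP-D3(BJ)/def2-SVP in the gas phase. I keep that functional and change the basis set once more. This single point gives a 30.5 kcal/mol barrier in electronic energy above the separated molecules at M06-2X/def2-TZVP//B3LYP-D3(BJ)/def2-SVP in the gas phase.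

Now the other end of the step, with the two product molecules. How far apart do the two sides lie? The calculation puts the step at a reaction energy of -37.6 kcal/mol in electronic energy between the separate, relaxed molecules of the two sides at B3LYP-D3(BJ)/def2-SVP in the gas phase. The single point with the dispersion term taken away has a reaction energy of -38.0 kcal/mol in electronic energy between the separate, relaxed molecules of the two sides at B3LYP/def2-SVP//B3LYP-D3(BJ)/def2-SVP in the gas phase. Next stands a reaction energy of -39.1 kcal/mol in electronic energy between the separate, relaxed molecules of the two sides at ωB97X-D/def2-SVP//B3LYP-D3(BJ)/def2-SVP in the gas phase. Then I read a reaction energy of -39.3 kcal/mol in electronic energy between the separate, relaxed molecules of the two sides at M06-2X/6-31G(d)//B3LYP-D3(BJ)/def2-SVP in the gas phase. The last single point has a reaction energy of -39.1 kcal/mol in electronic energy between the separate, relaxed molecules of the two sides at M06-2X/def2-TZVP//B3LYP-D3(BJ)/def2-SVP in the gas phase.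

Back to the barrier, and to the shifts against the geometry's own level, in the same order. I begin with the dispersion term alone. At B3LYP-D3(BJ)/def2-SVP, in electronic energy, the D3(BJ) dispersion term lowers the barrier, counted from the separated molecules, by 9.8 kcal/mol. Then I take the next level in my order. Going from B3LYP-D3(BJ)/def2-SVP to ωB97X-D/def2-SVP//B3LYP-D3(BJ)/def2-SVP, in electronic energy in the gas phase, raises the barrier, counted from the separated molecules, by 4.9 kcal/mol. On to the level after that: going from B3LYP-D3(BJ)/def2-SVP to M06-2X/6-31G(d)//B3LYP-D3(BJ)/def2-SVP, in electronic energy in the gas phase, raises the barrier, counted from the separated molecules, by 7.7 kcal/mol. I finish with the remaining level: going from B3LYP-D3(BJ)/def2-SVP to M06-2X/def2-TZVP//B3LYP-D3(BJ)/def2-SVP, in electronic energy in the gas phase, raises the barrier, counted from the separated molecules, by 10.1 kcal/mol.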